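`COC(=O)[C@H:3](C(C)C)[C:1](=O)[N:7]=[N+:9]=[N-:2]`

On C3 the drawing shows a methyl ester, an isopropyl group, one hydrogen and the acyl azide carbon C1, and C1 in turn carries a carbonyl oxygen and the azide chain N7, N9, N2: `COC(=O)[C@H:3](C(C)C)[C:1](=O)[N:7]=[N+:9]=[N-:2]>>COC(=O)[C@H:3](C(C)C)[N:7]=[C:1]=O.[N:9]#[N:2]`. As drawn, from left to right, this step is a Curtius rearrangement.

The step starts from one molecule, `COC(=O)[C@@H:3]([C:1](=O)[N:7]=[N+:9]=[N-:2])C(C)C`, and ends in two, `COC(=O)[C@@H:3]([N:7]=[C:1]=O)C(C)C` and `[N:9]#[N:2]`. C3 is a stereocentre, and it is the carbon where the skeleton changes. The azide chain is drawn with a formal plus charge on the central nitrogen N9 and a formal minus charge on the end nitrogen N2. N7, the nitrogen bonded to C1, carries no formal charge, and it is double bonded to N9, which is double bonded to N2.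

Reading across the arrow, C3-C1 breaks, so the carbonyl carbon is lost from C3. C3-N7 is the new bond, and N7 takes the place of C1 on that carbon. The stereo mark at C3 is drawn the same on both sides of the arrow. N7-N9 breaks, so N9 and N2 leave as a separate molecule, and N9-N2 rises to a triple bond. C1-N7 rises to a double bond. The new carbon product carries an isocyanate group on C3, with C1 now bonded to N7 and to its oxygen and to no other atom. The ester, the isopropyl group and the hydrogen on C3 take no part in the bond changes, and neither product carries a formal charge.

The geometries come from B3LYP-D3(BJ)/def2-SVP; the barriers, electronic energies in the gas phase, count from the reactant at its lowest located minimum. This step's barrier is 34.8 kcal/mol at B3LYP-D3(BJ)/def2-SVP and 26.8 kcal/mol at ωB97M-V/def2-TZVP: it moves by -8.0 kcal/mol. For that change the class's median is -8.0 kcal/mol over 203 steps computed alike; eight of ten lie between -9.1 kcal/mol and -7.2 kcal/mol; this step lies inside that span. For a next step of this class computed alike: add the class's median to the barrier at B3LYP-D3(BJ)/def2-SVP and allow for 1.1 kcal/mol: so near the sum came to the barrier at ωB97M-V/def2-TZVP in eight of ten or more of these steps. Tried on this step: 26.8 kcal/mol expected, 26.8 kcal/mol found at ωB97M-V/def2-TZVP: off by 0.0 kcal/mol, inside the allowance.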